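What changes in this step, bond by bond, and where does it stand among the steps of its class?

Start with the groups on the reacting atoms. In `CC(=O)/[CH:3]=[N+:7](/C)[O-:2]`, C3 bears an acetyl group and a hydrogen, and N7 bears a methyl group and O2, with a positive formal charge on N7 and a negative one on O2. In `CC(=O)O[CH:5]=[CH2:9]`, C5 bears an acetoxy group through its ester oxygen, and C9 is a methylene end. The step as drawn is `CC(=O)/[CH:3]=[N+:7](/C)[O-:2].CC(=O)O[CH:5]=[CH2:9]>>CC(=O)O[C@H:5]1[C@H:3](C(C)=O)[N:7](C)[O:2][CH2:9]1`.

The step drawn here, read from left to right, is a 1,3-dipolar cycloaddition of a nitrone to an alkene.

The product, `CC(=O)O[C@H:5]1[C@H:3](C(C)=O)[N:7](C)[O:2][CH2:9]1`, is one molecule made from both reactants and holds a five-membered ring of C3, N7, O2, C9 and C5. Two bonds are new on the product side. C3-C5 forms between the acetyl-bearing carbon and the acetoxy-bearing carbon, and O2-C9 forms between the oxygen of the nitrone and the methylene end. Both double bonds drawn between these atoms are gone: C3-N7 drops to a single bond and C5-C9 drops to a single bond. N7 and O2 carry no formal charge in the product. In the ring, C3 and C5 are neighbours, and each is drawn as a stereocentre with its acetyl or acetoxy group and one hydrogen.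

Both levels are run on one set of geometries, from B3LYP-D3(BJ)/def2-SVP; reaction energies are differences between the separate, relaxed molecules of the two sides; the energies are electronic, in the gas phase.

The reaction energy of this step is -30.6 kcal/mol at M06-2X/def2-TZVP, -32.7 kcal/mol at ωB97M-V/def2-TZVP; that is a shift of -2.1 kcal/mol.

Among the 482 steps counted for this class, the same change of level shifts the reaction energy by -1.6 kcal/mol in the median, by -2.5 kcal/mol to -0.8 kcal/mol in eight of ten; this step, one of those counted, lies inside that span.

For a further step of this class, the estimate of the reaction energy at ωB97M-V/def2-TZVP is the value at M06-2X/def2-TZVP less 1.6 kcal/mol, usually to within 0.9 kcal/mol, that span's farthest reach from its median; that margin is on the change of level alone.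

Applied to this step, the rule turns -30.6 kcal/mol into -32.2 kcal/mol (less 1.6 kcal/mol), against -32.7 kcal/mol at ωB97M-V/def2-TZVP, a gap of 0.5 kcal/mol, inside the margin.

How often such an estimate holds was counted on some computed cases of the class; for further cases it may hold less often.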